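How high is the barrier of this step, and which number should I quote for it?

That is a good question, and we can start with the structures as drawn: `C[C:8](C)(c1ccccc1)[C:1](=O)[N-:5][Cl:6]>>C[C:8](C)(c1ccccc1)[N:5]=[C:1]=O.[Cl-:6]`. On the left, C1 carries the carbonyl oxygen and N5, and N5 carries Cl6 and the formal negative charge. Next to C1 sits C8, which bears two methyl groups and a benzene ring. On the right, C8 is bonded to N5, C1 stands between N5 and the oxygen, and Cl6 is a free chloride ion.

The step drawn here, read from left to right, is a Hofmann rearrangement of an N-haloamide anion to an isocyanate and a halide ion.

Reading across the arrow, C8-N5 forms, C8-C1 and N5-Cl6 break, and C1-N5 rises to a double bond. A saddle point lies between these two ends. How high is it? From which point is its height counted? And what does the number become at another level of theory?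

We need a convention for the count. Throughout, unless something else is named, barriers are counted from the reactant at its lowest located minimum and given in electronic energy, in a conductor-like polarizable continuum model of water, at ωB97M-V/def2-TZVP//B3LYP-D3(BJ)/ma-def2-SVP (with p functions on hydrogen); the geometries were optimised in that medium too. Counted that way, the step has a barrier of 23.2 kcal/mol in electronic energy above the reactant at its lowest located minimum at ωB97M-V/def2-TZVP//B3LYP-D3(BJ)/ma-def2-SVP (with p functions on hydrogen) in a conductor-like polarizable continuum model of water.

Now look at the starting point. Only one molecule enters this step, so there are no two partners to bring together. The path itself begins at a minimum at its reactant end, and that minimum is a starting point of its own. Counted from there, the same saddle point carries a barrier of 22.3 kcal/mol in electronic energy above the minimum at the reactant end of the path at ωB97M-V/def2-TZVP//B3LYP-D3(BJ)/ma-def2-SVP (with p functions on hydrogen) in a conductor-like polarizable continuum model of water.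

Next, keep the structures and change the level of theory. On the geometries optimised at B3LYP-D3(BJ)/ma-def2-SVP (with p functions on hydrogen), the saddle point's and those of the minima on both sides, the barrier in electronic energy above the reactant at its lowest located minimum in a conductor-like polarizable continuum model of water comes to 14.4 kcal/mol at B3LYP-D3(BJ)/ma-def2-SVP (with p functions on hydrogen), 15.5 kcal/mol at B3LYP-D3(BJ)/def2-TZVP, 22.2 kcal/mol at ωB97X-D/def2-TZVP and 23.2 kcal/mol at ωB97M-V/def2-TZVP.

Finally, where does the step lead? It ends at `CC(C)(N=C=O)c1ccccc1` and `[Cl-]`. The step has a -49.5 kcal/mol reaction energy in electronic energy between the minima at the two ends of the path at B3LYP-D3(BJ)/ma-def2-SVP (with p functions on hydrogen) in a conductor-like polarizable continuum model of water. It also has a -41.6 kcal/mol reaction energy in electronic energy between the minima at the two ends of the path at ωB97M-V/def2-TZVP//B3LYP-D3(BJ)/ma-def2-SVP (with p functions on hydrogen) in a conductor-like polarizable continuum model of water.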